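Which groups sit on or next to the reacting atoms can be read off the reaction as drawn: `CC(C)C[C:5](=[O:9])[CH:2]=[C:6]=[O:4].C[C:3]#[CH:8]>>CC(C)C[c:5]1[o:9][c:3](C)[cH:8][c:6](=[O:4])[cH:2]1`.

As drawn, from left to right, this step is a [4+2] cycloaddition of an alpha-oxoketene with an alkyne to a 4H-pyran-4-one.

What does the oxoketene bring? In `CC(C)C[C:5](=[O:9])[CH:2]=[C:6]=[O:4]`, a ketone and a ketene are joined directly, carbon to carbon. C5 is the ketone carbon: it carries O9 in a double bond and an isobutyl group, and it is joined to C2. C2 bears one hydrogen and stands in a double bond to C6. C6 carries O4 in a double bond and bears no hydrogen.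

What does the alkyne bring? In `C[C:3]#[CH:8]`, which is propyne, a triple bond joins C3 and C8. C3 carries the methyl group, and C8 carries one hydrogen.

Which atoms of the two molecules become bonded? Two bonds form between them. O9, the ketone oxygen, bonds to C3, the alkyne carbon with the methyl group: this new bond is O9-C3. C6, the ketene carbon that holds O4, bonds to C8, the alkyne carbon with the hydrogen: this new bond is C6-C8.

Which bonds change inside each molecule? O9-C5 drops to a single bond. C2-C6 drops to a single bond. C5-C2, a single bond in the oxoketene, rises to a double bond. C3-C8, a triple bond in the alkyne, is a double bond in the product.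

What is new in the product? `C[c:3]1[cH:8][c:6](=[O:4])[cH:2][c:5](CC(C)C)[o:9]1` has a six-membered ring of O9, C3, C8, C6, C2 and C5, with O9 as its one ring oxygen. O4 stands outside the ring as the carbonyl oxygen on C6.

In this class two molecules meet at the saddle point; level, geometries and harmonic frequencies: B3LYP-D3(BJ)/def2-SVP, gas phase; both barriers count from the separated molecules.

Added here is the change in zero-point energy, the energy that a molecule's vibrations keep even at absolute zero.

The barrier goes from 12.2 kcal/mol in electronic energy to 13.4 kcal/mol with zero-point energy: by +1.2 kcal/mol.

In the 239 reactions counted for this class the median correction is +1.0 kcal/mol, four in five from +0.7 kcal/mol to +1.3 kcal/mol.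

Adding 1.0 kcal/mol to the electronic barrier of each of these reactions gave the one with zero-point energy to within 0.3 kcal/mol in at least four cases in five: the margin to keep.

Here: 12.2 kcal/mol plus 1.0 kcal/mol makes 13.2 kcal/mol, against 13.4 kcal/mol computed: 0.2 kcal/mol apart, inside the margin. B3LYP-D3(BJ)/def2-SVP puts this step's electronic barrier too low: on the same geometries ωB97M-V/def2-TZVP gives 20.1 kcal/mol.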